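What bonds change in the step `O=C(C(F)(F)F)/[CH:6]=[S+:5]/[O-:4].c1cc(C[C:1]#[CH:7])co1>>O=C(C(F)(F)F)[C@H:6]1[S:5][O:4][C:1](Cc2ccoc2)=[CH:7]1`, how far have they come at the transition state, and how high is its barrier?

The carbon C6 bears one hydrogen and a carbonyl group whose other side is a trifluoromethyl group, and it is double-bonded to S5, which carries O4. On the alkyne, C7 is the terminal carbon with its hydrogen, and C1 bears a methylene group leading to a furan ring. As drawn, from left to right, this step is a 1,3-dipolar cycloaddition of a sulfine (a thiocarbonyl oxide) to an alkyne. This sulfine has two forms, and this step starts from the one with the larger group on carbon across from the oxygen; its barrier and reaction energy count from that form alone. Partner A is `O=C(/[CH:6]=[S+:5]/[O-:4])C(F)(F)F`, which bears O4, S5 and C6, and partner B is `[CH:7]#[C:1]Cc1ccoc1`, which bears C1 and C7.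

As drawn, C6-C7 forms and O4-C1 forms, so a ring of five atoms closes from C1, C7, C6, S5 and O4. C6-S5 drops to a single bond, and the triple bond C7-C1 ends as a double bond. By bond order is meant the Wiberg bond order in the IAO basis, by charge the IAO charge, at B3LYP-D3(BJ)/def2-SVP. How far have these changes gone at the transition state? Which partner gives electrons, what does it cost to bend each partner into shape, and where does the step end?

At the saddle point the reacting atoms form a ring of five atoms, and the optimised structure has lengths of 2.18 Å for C6-C7 and 2.19 Å for O4-C1 at the transition state. It also has a single imaginary frequency of 435i cm-1. The finished ring has C6-C7 at 1.52 Å at the product end of the path and O4-C1 at 1.36 Å.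

Bond orders tell how far each new bond has come: the bond order of C6-C7 at the transition state, 0.36, is larger than that of O4-C1, 0.28. The three other ring bonds show a bond order of 1.27 for C6-S5 at the transition state, a bond order of 2.45 for C7-C1 and a bond order of 1.19 for S5-O4. Measured against both ends of the path, C6-C7 has made 35% of its change in bond order, and O4-C1 has made 26% of its change in bond order. On average the two forming bonds stand at 31% of their change in bond order, and the saddle point is early. The same structure has a synchronicity of 0.84 at the transition state, and the path runs in one stage.

Now the energies, and with them the direction of electron flow. The level is ωB97M-V/def2-TZVP//B3LYP-D3(BJ)/def2-SVP in the gas phase, the energies are given in free energy (low modes after Grimme, 1 atm) and a barrier is counted from the separated molecules, unless something else is named. For the frontier orbitals, the gap from the HOMO of partner B to the LUMO of partner A at B3LYP-D3(BJ)/def2-SVP, 2.3 eV, is smaller than the gap from the HOMO of partner A to the LUMO of partner B at B3LYP-D3(BJ)/def2-SVP, 8.3 eV. In the calculation, partner B has given up 0.13 e of charge at the transition state, and partner A has taken up 0.13 e of charge at the transition state.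

What does the bending cost? The electronic distortion energy of partner B at B3LYP-D3(BJ)/def2-SVP in the gas phase, 9.6 kcal/mol, is smaller than that of partner A, 12.4 kcal/mol. The 12.4 kcal/mol of electronic energy to distort partner A, the 9.6 kcal/mol of electronic energy to distort partner B and the electronic interaction energy of -13.1 kcal/mol between them add up to the barrier of 8.9 kcal/mol in electronic energy above the separated molecules at B3LYP-D3(BJ)/def2-SVP in the gas phase.

How high is the step in free energy? The calculation arrives at a barrier of 35.2 kcal/mol at ωB97M-V/def2-TZVP//B3LYP-D3(BJ)/def2-SVP in the gas phase, in free energy (low modes after Grimme, 1 atm), above the separated molecules. At the far end of the step stands a reaction energy of -36.2 kcal/mol at ωB97M-V/def2-TZVP//B3LYP-D3(BJ)/def2-SVP in the gas phase, in free energy (low modes after Grimme, 1 atm), between the separate, relaxed molecules of the two sides.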